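`C[N-:4][N+:7]#[C:6]C(F)(F)F.CC(C)/[CH:5]=[CH:2]/C`

How high is the barrier of this step, when everyone seems to quote a different number for it?

Start with the drawing, before any energy. In the molecule on the left the trifluoromethyl group sits on C6, which is triply bound to N7, and a methyl group sits on N4. In its partner C5 carries an isopropyl group and C2 carries a methyl group, and a double bond joins C2 and C5. Here is the whole step: `C[N-:4][N+:7]#[C:6]C(F)(F)F.CC(C)/[CH:5]=[CH:2]/C>>CC(C)[C@H:5]1[N:4](C)[N:7]=[C:6](C(F)(F)F)[C@@H:2]1C`. Two bonds form, C6-C2 and N4-C5, and a ring of five atoms closes with N4 and N7 inside it. The C2-C5 double bond drops to a single bond, and the C6-N7 triple bond drops to a double bond.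

As drawn, from left to right, this step is a 1,3-dipolar cycloaddition of a nitrile imine to an alkene.

What might one foresee from these structures alone? The forecaster reasoned that the trifluoromethyl group would pull electron density out of the dipole. The alkene was thought to be a modest donor with only its alkyl groups. The forecaster expected the isopropyl group on C5 to add some resistance at the N4-C5 bond. It expected a barrier above what an activated alkene would give. The forecaster reasoned that two new sigma bonds would make the reaction strongly downhill. It also expected a large release of energy as the charge-separated dipole became a neutral ring.

So which number is the barrier? Begin with the convention for what follows. Unless something else is named, an energy here is an electronic energy at ωB97M-V/def2-TZVP on geometries from B3LYP-D3(BJ)/def2-SVP in the gas phase and a barrier is counted from the separated molecules. On that footing this step has a 6.9 kcal/mol barrier at ωB97M-V/def2-TZVP//B3LYP-D3(BJ)/def2-SVP in the gas phase, in electronic energy, above the separated molecules. The blind forecast of 14.0 kcal/mol for the barrier in electronic energy above the separated molecules at ωB97M-V/def2-TZVP//B3LYP-D3(BJ)/def2-SVP in the gas phase turned out 7.1 kcal/mol too high.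

That is the bare saddle point, and the other numbers describe the same saddle point in other kinds of energy. Zero-point energy comes next, and the step shows a 7.9 kcal/mol barrier at ωB97M-V/def2-TZVP//B3LYP-D3(BJ)/def2-SVP in the gas phase, in electronic energy with zero-point energy, above the separated molecules. The enthalpy of activation is the enthalpy difference between the transition state and the separated molecules: electronic energy plus zero-point energy, thermal energy and the pressure-volume term. The step then shows a 7.5 kcal/mol barrier at ωB97M-V/def2-TZVP//B3LYP-D3(BJ)/def2-SVP in the gas phase, in enthalpy, above the separated molecules. Free energy is the next rung, where the step shows a 21.9 kcal/mol barrier at ωB97M-V/def2-TZVP//B3LYP-D3(BJ)/def2-SVP in the gas phase, in free energy (harmonic, 1 atm), above the separated molecules. At B3LYP-D3(BJ)/def2-SVP in the gas phase, free energy (harmonic, 1 atm) in place of electronic energy raises the barrier, counted from the separated molecules, by 15.0 kcal/mol. The treatment of low modes is the next choice, and it gives a 22.3 kcal/mol barrier at ωB97M-V/def2-TZVP//B3LYP-D3(BJ)/def2-SVP in the gas phase, in free energy (low modes after Grimme, 1 atm), above the separated molecules. The standard state is the remaining choice. The harmonic treatment there gives a 20.0 kcal/mol barrier at ωB97M-V/def2-TZVP//B3LYP-D3(BJ)/def2-SVP in the gas phase, in free energy (harmonic, 1 M), above the separated molecules. The low-mode treatment gives a 20.4 kcal/mol barrier at ωB97M-V/def2-TZVP//B3LYP-D3(BJ)/def2-SVP in the gas phase, in free energy (low modes after Grimme, 1 M), above the separated molecules.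

Where does the step lead? The path ends with a -64.3 kcal/mol reaction energy at B3LYP-D3(BJ)/def2-SVP in the gas phase, in electronic energy, between the minima at the two ends of the path. The same path shows a -70.4 kcal/mol reaction energy at ωB97M-V/def2-TZVP//B3LYP-D3(BJ)/def2-SVP in the gas phase, in electronic energy, between the minima at the two ends of the path. The separate molecules show a -75.0 kcal/mol reaction energy at ωB97M-V/def2-TZVP//B3LYP-D3(BJ)/def2-SVP in the gas phase, in electronic energy, between the separate, relaxed molecules of the two sides. The blind forecast of -52.0 kcal/mol for the reaction energy in electronic energy between the separate, relaxed molecules of the two sides at ωB97M-V/def2-TZVP//B3LYP-D3(BJ)/def2-SVP in the gas phase turned out 23.0 kcal/mol too high.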